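What the forecaster could see: the structures, the bonds that change, the level, the medium and what was asked. What it could not see: any number from the calculation.

The step as drawn: `c1(c(C)c(C)[c:8](c(C)n1)[O-:4])Nc1ccc(OC)cc1.c1c(F)ccc(c1)[CH2:2][Br:3]>>c1(C)c(C)c(nc([c:8]1[O:4][CH2:2]c1ccc(F)cc1)C)Nc1ccc(OC)cc1.[Br-:3]`

What happens here is a substitution of halide by an aryloxide.

Reading the drawing: the substrate has a pyridine ring with three methyl groups. O4 carries the formal negative charge and stands on C8, and a methyl-bearing carbon lies on each side of C8. An amino nitrogen links the pyridine ring to a ring with a methoxy group. In the fluorobenzyl bromide, C2 is the methylene carbon and carries Br3, with fluorine para on the ring. O4-C2 forms and C2-Br3 breaks. In the product O4 is bonded to both C8 and C2, and Br3 is bromide.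

The forecaster pictured O4 attacking C2 from the back. It reasoned that the charge on O4 was spread into the ring and that this weakened the nucleophile. It thought that the three methyl groups and the arylamino group would offset the pull of the ring nitrogen and leave the oxygen fairly basic. The forecaster argued that the neighbouring ring would stabilise C2 at the transition state. Bromide should be a good leaving group. It reasoned that the charge would have to move from a delocalised oxygen onto bromide. The forecaster concluded with one figure for the barrier. It expected C2-Br3 to be stretched at the transition state and O4-C2 to be long compared with the product.

Now to the calculation.

The neural network potential OrbMol v2 supplied geometries and energies.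

Gas-phase electronic energy is meant, counted from the complex of the two partners, where nothing else is named.

For this step the calculation finds a 9.7 kcal/mol barrier. The blind forecast of 11.0 kcal/mol for the barrier lay 1.3 kcal/mol too high. The path was traced from a single starting conformer.

Around C2 the computed structure has an angle O4-C2-Br3 of 165° at the transition state.

The charges and the Wiberg bond orders are from GFN2-xTB.

Take the forming bond: the computation returns O4-C2 of length 1.46 Å at the end of the path. Beside that stand a bond order of 0.27 for O4-C2 in the transition structure and O4-C2 at 2.12 Å at the saddle. The guess of 2.03 Å for O4-C2 came out 0.09 Å too short.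

The neighbouring bond C8-O4 shows a bond order of 1.30 for C8-O4.

Now the leaving side. The fluorobenzyl bromide has C2-Br3 at 1.99 Å at the path's reactant end. Next come a bond order of 0.48 for C2-Br3 at the saddle point and C2-Br3 at 2.44 Å at the saddle point. The guess of 2.35 Å for C2-Br3 ended up 0.09 Å too short. The potential mimics ωB97M-V with def2-TZVPD.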